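`O=c1o[cH:3][cH:2][cH:7][cH:5]1.Clc1cccc([CH:8]=[CH2:9])c1>>O=C1O[C@@H:3]2[CH:2]=[CH:7][C@H:5]1[C@@H:8](c1cccc(Cl)c1)[CH2:9]2`

`O=c1o[cH:3][cH:2][cH:7][cH:5]1.C1CC1[CH:8]=[CH2:9]>>O=C1O[C@@H:3]2[CH:2]=[CH:7][C@H:5]1[C@@H:8](C1CC1)[CH2:9]2`

The two reactions shown share their class: either one, taken from left to right as drawn, is a Diels-Alder reaction of a 2-pyrone with an alkene.

The single change between the two structures is the group on C8: 3-chlorophenyl in the 3-chlorophenyl member, cyclopropyl in the cyclopropyl member. The left-hand side of each reaction holds two separate molecules, the six-membered pyrone ring and an alkene carrying that group. In the pyrone, C3 is bonded to the ring oxygen and C5 to the carbonyl carbon, with C2 and C7 between them. The alkene is the double bond C8-C9, with C9 a bare methylene end. The right-hand side of each reaction is one bridged molecule, in which the ester link of the pyrone spans a new six-membered carbon ring. Two bonds form, C5-C8 and C3-C9. No pair of atoms bonded on the left-hand side is parted on the right-hand side. C8-C9 drops to a single bond, C2-C3 drops to a single bond, C5-C7 drops to a single bond and C7-C2 rises to a double bond. The changed group sits directly on C8 on both sides, so it stands on an atom whose bonds change: on the left-hand side C8 is an alkene carbon, on the right-hand side a ring carbon bonded to C5 and C9. The chlorine of the 3-chlorophenyl member sits out on the phenyl ring, with one ring carbon between its own carbon and the ring carbon bonded to C8.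

The structures of reactants and products were optimised once, in the gas phase, and both media use them; right-hand side less left-hand side, taken between the separate, relaxed molecules of the two sides: that is either member's reaction energy; reaction energies are ranked with their signs, the more negative being the lower, and not ranked at 1.0 kcal/mol or less apart; what is compared throughout is the electronic reaction energy at B3LYP-D3(BJ)/def2-SVP.

In the gas phase the reaction energy of the 3-chlorophenyl member is -23.6 kcal/mol and that of the cyclopropyl member -25.6 kcal/mol, so that the cyclopropyl member lies 2.0 kcal/mol lower.

For the reaction energy in a conductor-like polarizable continuum model of acetonitrile the calculation returns -22.7 kcal/mol for the 3-chlorophenyl member and -24.7 kcal/mol for the cyclopropyl member: the cyclopropyl member is lower in reaction energy by 2.0 kcal/mol.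

Subtracting the 3-chlorophenyl member's reaction energy from the cyclopropyl member's gives the energy of a formal exchange: the cyclopropyl member's reaction forwards, the 3-chlorophenyl member's backwards.

The shifts from the gas phase to the conductor-like model of acetonitrile are +0.9 kcal/mol (the 3-chlorophenyl member) and +0.9 kcal/mol (the cyclopropyl member); the difference is -2.0 kcal/mol both times: unchanged to the tenth.

For this class the count runs over 178 pairs, which draw on 125 reactions: the median sizes are 1.0 kcal/mol for the shift of a reaction energy and 0.4 kcal/mol for the change of a difference; in eight pairs out of ten the change stays at 0.8 kcal/mol or less; for the 124 pairs that can be ranked in the gas phase, the ranking in the conductor-like model of acetonitrile is the same in 115, reversed in none and too close to call in 9; that count includes this pair.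

If a further pair from the class is to be judged, carry the difference in the gas phase over unchanged; eight times out of ten the difference in the conductor-like model of acetonitrile lies within 0.8 kcal/mol of that; the ranking is kept in 115 of 124 ranked pairs; for a single reaction energy the median shift is 1.0 kcal/mol, two times the difference's 0.4 kcal/mol or more; the 0.8 kcal/mol reflects how the differences scatter, not how accurate the continuum model is.

The rule holds exactly here: the difference is the same to the tenth at both settings; the cyclopropyl member stays the lower member, in the gas phase and in the conductor-like model of acetonitrile.

How often such an estimate holds was counted on some computed cases of the class; for further cases it may hold less often.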